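Notes for later. Start at the reactant end of the path, on the left side of this line: `CC/[CH:2]=[N+:7](/C)[O-:3].CC(=O)O[CH:5]=[CH2:6]>>CC[C@@H:2]1[N:7](C)[O:3][CH2:6][C@@H:5]1OC(C)=O`.

On the left, C2 carries an ethyl group and a hydrogen and is double-bonded to N7. N7 carries a methyl group and a formal plus charge, and O3 sits on N7 with a formal minus charge. In the second molecule C5 carries the acetoxy group and is double-bonded to C6, a methylene end.

As drawn, from left to right, this step is a 1,3-dipolar cycloaddition of a nitrone to an alkene.

On the right stands a ring of five atoms, C2, N7, O3, C6 and C5 in that order, and the formal charges are gone. C2 is joined to C5, the carbon with the acetoxy group, and O3 is joined to C6. Two bonds form, C2-C5 and O3-C6. C2-N7 drops to a single bond, and C5-C6 drops to a single bond. N7-O3 is drawn single on both sides. The ethyl group stays on C2, the methyl group on N7 and the acetoxy group on C5. In the drawn ring, C2 and C5 are stereocentres. This path is the exo one, with acetoxy as the reference group.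

Two conventions to keep straight. The setting, unless another is named: electronic energy, B3LYP-D3(BJ)/def2-SVP, the gas phase, with a barrier measured from the complex of the two partners. The bond orders are of Wiberg's kind, in the IAO basis and the charges are IAO charges.

Now the atom pairs of the new bonds, C2 with C5 and O3 with C6. The point at 1% of the stretch of the path in which the bonds change has an electronic energy at B3LYP-D3(BJ)/def2-SVP in the gas phase of 6.0 kcal/mol above the complex of the two partners, with 2.72 Å for C2-C5 (bond order 0.05), 2.55 Å for O3-C6 (0.07).

Where does the transition state lie? The two forming bonds have made 41% of their change in bond order at the transition state, on average: by that measure (under 40% early, over 60% late) it is central; where it lies on the way, in per cent of the stretch, is another measure.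

How high is the barrier? The calculation finds an 18.3 kcal/mol barrier at B3LYP-D3(BJ)/def2-SVP in the gas phase, in electronic energy, above the complex of the two partners. Right beside it stands a 21.5 kcal/mol barrier at ωB97M-V/def2-TZVP//B3LYP-D3(BJ)/def2-SVP in the gas phase, in electronic energy, above the complex of the two partners.

Do C2-C5 and O3-C6 change together or one after the other? Along the path C2-C5 and O3-C6 change together.

Where does each of them reach half of its change? C2-C5 reaches half of its change at 56% of the stretch of the path in which the bonds change, and O3-C6 reaches half of its change at 57% of that stretch. Along the path the bonds change in one stage.

Then the same atom pairs again, C2 with C5 and O3 with C6. The point at 98% of the stretch of the path in which the bonds change has an electronic energy at B3LYP-D3(BJ)/def2-SVP in the gas phase of 11.5 kcal/mol below the complex of the two partners, with 1.67 Å for C2-C5 (bond order 0.90), 1.57 Å for O3-C6 (0.89).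

At 98% of that stretch the path is not yet at its end: the energy there lies 8.8 kcal/mol above the minimum at the product end of the path. The whole step has a reaction energy of -20.3 kcal/mol at B3LYP-D3(BJ)/def2-SVP in the gas phase, in electronic energy, between the minima at the two ends of the path.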